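`C=C/[CH:4]=[N+:8](\C)[CH2-:9].COC(=O)OC[C:2]#[CH:1]`

Five atoms make up the ring in which the bonds change: C4, N8 and C9 of the azomethine ylide, C1 and C2 of the alkyne. Here is the reaction as drawn, labels on the reacting atoms: `C=C/[CH:4]=[N+:8](\C)[CH2-:9].COC(=O)OC[C:2]#[CH:1]>>C=C[C@H:4]1[N:8](C)[CH2:9][C:2](COC(=O)OC)=[CH:1]1`. As drawn, from left to right, this step is a 1,3-dipolar cycloaddition of an azomethine ylide to an alkyne. Two bonds form, C4-C1 and C9-C2. C4-N8 is a double bond on the left, with the formal positive charge on N8, and drops to a single bond in the ring on the right. C9 is the methylene end of the ylide and carries the formal negative charge on the left; on the right both charges are gone. C1-C2 is drawn triple on the left and double on the right. C1 is the terminal alkyne carbon and keeps its hydrogen. C2 carries the side chain, a methylene group joined through oxygen to the methyl carbonate. C4 carries the vinyl group, drawn alike on both sides, and N8 its methyl group. On the right C4 is a stereocentre, bonded to N8, C1, the vinyl group and a hydrogen. N8 ends as a neutral nitrogen with three single bonds.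

Two conventions to keep in mind. Unless the sentence names something else, read every energy as electronic energy at B3LYP-D3(BJ)/def2-SVP in the gas phase and every barrier as measured from the complex of the two partners. Bond orders are Wiberg bond orders in the IAO basis and charges are IAO charges.

Where along the path does the transition state lie? 31% of the stretch of the path in which the bonds change lies before the transition state. Now look at the atoms C4, C1, C9 and C2: 31% of the way along the stretch of the path in which the bonds change, the electronic energy at B3LYP-D3(BJ)/def2-SVP in the gas phase lies 5.0 kcal/mol above the complex of the two partners; C4-C1 measures 2.44 Å (bond order 0.20), C9-C2 measures 2.45 Å (0.21). How far have the bond changes come at the transition state? Judged by how far the bond changes have come at the transition state, 20% on average (under 40% early, over 60% late), the transition state is early; the per cent of the stretch says where it lies on the way, which is another measure. And how high is the climb to it? The calculation gives a barrier that comes to 5.0 kcal/mol above the complex of the two partners, in electronic energy at B3LYP-D3(BJ)/def2-SVP in the gas phase. Beside it stands a barrier that comes to 4.4 kcal/mol above the complex of the two partners, in electronic energy at ωB97M-V/def2-TZVP//B3LYP-D3(BJ)/def2-SVP in the gas phase. The path runs in one stage.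

Then C4-C1 and C9-C2 once more: 73% of the way along the stretch of the path in which the bonds change, the electronic energy at B3LYP-D3(BJ)/def2-SVP in the gas phase lies 23.1 kcal/mol below the complex of the two partners; C4-C1 measures 1.93 Å (bond order 0.75), C9-C2 measures 1.85 Å (0.79). At 73% of that stretch the path is not yet at its end: the energy there lies 46.5 kcal/mol above the minimum at the product end of the path. The step has a reaction energy that comes to -69.6 kcal/mol between the minima at the two ends of the path, in electronic energy at B3LYP-D3(BJ)/def2-SVP in the gas phase.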